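Start with what sits where in the two molecules on the board, `C=C[N:1]=[N+:8]=[N-:5]` and `Brc1ccc([C:7]#[CH:4])cc1`. The azide carries a vinyl group on N1, N8 stands in the middle of the nitrogen chain, and N5 at the end of the chain bears no group at all. The alkyne has a bromophenyl ring on C7, and C4 carries a hydrogen. So you have one dressed end and one bare end on each partner.

What can you do with these ends? Each end of the azide has to find one carbon of the alkyne, and you can pair them in two ways. Join the two dressed ends and you are on the substituted carbon at substituted nitrogen path: `C=C[N:1]=[N+:8]=[N-:5].Brc1ccc([C:7]#[CH:4])cc1>>C=C[n:1]1[n:8][n:5][cH:4][c:7]1-c1ccc(Br)cc1`. There N1-C7 forms and N5-C4 forms, and in `C=Cn1nncc1-c1ccc(Br)cc1` the ring carbon with the bromophenyl group stands beside the nitrogen with the vinyl group. Cross the pairing and you are on the substituted carbon at terminal nitrogen path: `C=C[N:1]=[N+:8]=[N-:5].Brc1ccc([C:7]#[CH:4])cc1>>C=C[n:1]1[n:8][n:5][c:7](-c2ccc(Br)cc2)[cH:4]1`. Now N1-C4 forms and N5-C7 forms, and in `C=C[n:1]1[cH:4][c:7](-c2ccc(Br)cc2)[n:5][n:8]1` the ring carbon with the bromophenyl group stands beside N5. Count the new bonds: each path makes two, one at each end of the azide. Each product is a ring of five atoms, three nitrogens and two carbons. So the fork is a question of partners, and the vinyl group and the bromophenyl ring simply ride along.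

What might you say from the drawing alone? One would expect the two paths to lie close together. The forecaster reasoned that the orbitals should mildly favour joining N5 to C4. The forecaster argued that the bromophenyl ring and the vinyl group would repel each other as neighbours on the forming ring of that path. Crossing the pairing should keep those two groups apart. The forecaster judged that this repulsion would slightly outweigh the orbital preference. The forecaster expected that the substituted carbon at terminal nitrogen path would have the lower barrier, with a narrow gap to the other.

For the energies, unless something else is named, barriers are counted from the separated molecules and given in electronic energy, in the gas phase, at ωB97M-V/def2-TZVP//B3LYP-D3(BJ)/def2-SVP. On the order of the two paths, the blind forecast that the substituted carbon at terminal nitrogen path would have the lower barrier does not hold: the barrier in electronic energy above the separated molecules at ωB97M-V/def2-TZVP//B3LYP-D3(BJ)/def2-SVP in the gas phase on the substituted carbon at substituted nitrogen path, 19.9 kcal/mol, is lower than that on the substituted carbon at terminal nitrogen path, 21.4 kcal/mol. The blind forecast of 1.2 kcal/mol for the gap by which the substituted carbon at terminal nitrogen path would lie below the other, both barriers taken in electronic energy above the separated molecules at ωB97M-V/def2-TZVP//B3LYP-D3(BJ)/def2-SVP in the gas phase, came out 2.7 kcal/mol too large.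

How do the two saddle points look, then? You will want to read both new bonds at each one, and you will want to know how far each has come. For that question, bond orders are Wiberg bond orders in the IAO basis, at B3LYP-D3(BJ)/def2-SVP. Take the pairing of the dressed ends. The optimised structure has 2.27 Å for N1-C7 and 2.10 Å for N5-C4 at the transition state of the substituted carbon at substituted nitrogen path. In bond-order terms, N1-C7 has covered 19% of the way to its product bond order, and N5-C4 has covered 25% of the way to its product bond order.

Now cross over to the other pairing. There the saddle point shows 2.17 Å for N1-C4 and 2.23 Å for N5-C7 at the transition state of the substituted carbon at terminal nitrogen path. N1-C4 has covered 23% of the way to its product bond order, and N5-C7 has covered 21% of the way to its product bond order. How do those two bonds stand against each other? At the transition state of the substituted carbon at terminal nitrogen path, N1-C4 and N5-C7 are about equally far along.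

You now hold four distances and four percentages, one pair of each to a path. Where do the saddle points stand on the way from the separated molecules to the ring? The transition state is early in both paths.

Put the two barriers side by side and you have the gap: the barrier in electronic energy above the separated molecules at ωB97M-V/def2-TZVP//B3LYP-D3(BJ)/def2-SVP in the gas phase of the substituted carbon at substituted nitrogen path lies 1.5 kcal/mol below that of the substituted carbon at terminal nitrogen path. The substituted carbon at substituted nitrogen path is favoured over the substituted carbon at terminal nitrogen path, of the paths computed.

What about the products at the end of each path? You can read the two reaction energies directly: the reaction energy in electronic energy between the separate, relaxed molecules of the two sides at ωB97M-V/def2-TZVP//B3LYP-D3(BJ)/def2-SVP in the gas phase on the substituted carbon at terminal nitrogen path, -73.1 kcal/mol, is lower than that on the substituted carbon at substituted nitrogen path, -70.6 kcal/mol.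

And what if you read the barriers off the method that built the geometries? The barrier in electronic energy above the separated molecules at B3LYP-D3(BJ)/def2-SVP in the gas phase on the substituted carbon at terminal nitrogen path, 15.2 kcal/mol, is higher than that on the substituted carbon at substituted nitrogen path, 13.5 kcal/mol.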